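Look at the ring of atoms in which the bonds change, and take it straight from the drawing: `Br[C:7]([CH:3]=[CH2:2])=[CH2:6].CC(C)(C)[C:9](c1ccccc1)=[S:1]>>CC(C)(C)[C@:9]1(c2ccccc2)[CH2:6][C:7](Br)=[CH:3][CH2:2][S:1]1`.

As drawn, from left to right, this step is a hetero-Diels-Alder reaction of a diene with a thiocarbonyl compound.

Which atoms make up that ring? Six of them: C2, C3, C7 and C6 from the diene, C9 and S1 from the thiocarbonyl compound. At the transition state this ring is exo, with phenyl as the reference group.

What do you have on the left? Two separate molecules. The diene is a chain of four carbons whose double bonds are C6-C7 and C3-C2, and C7 carries a bromine atom. What sits at its two ends? Two hydrogens each: C6 and C2 are methylene ends. In the partner, sulfur S1 is double-bonded to C9, and C9 carries a tert-butyl group and a phenyl group.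

What do you have on the right? One molecule, a six-membered ring holding one sulfur atom.

Now read the changes off the two sides. Which bonds are new? Two of them: C6-C9 forms, and C2-S1 forms. What is gone? Three double bonds: C9-S1 drops to a single bond, C6-C7 drops to a single bond, and C3-C2 drops to a single bond. Between the two old double bonds of the diene, C7-C3 rises to a double bond. C9 is now a stereocentre, and the product is drawn with one configuration there.

The class is one in which two molecules become one; a reaction energy here is the product side's energy less the reactant side's, taken between the separate, relaxed molecules of the two sides; the level is B3LYP-D3(BJ)/def2-SVP in the gas phase, for geometries and harmonic frequencies too.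

The correction of this step is +4.2 kcal/mol: its reaction energy is -38.4 kcal/mol in electronic energy and -34.2 kcal/mol with zero-point energy.

Joining two molecules into one turns part of their free motion into vibrations; each vibration holds zero-point energy even at absolute zero, and the product side carries more of that energy: the surplus is the correction.

Whatever the class, over 30,156 computed steps in which two molecules become one, the largest with 28 non-hydrogen atoms, the corrections have their median at +4.5 kcal/mol; +3.4 kcal/mol to +5.6 kcal/mol holds four in five; a step of an unknown class can go by the rule by the count of molecules: add 4.5 kcal/mol to its electronic reaction energy, with a margin of 1.1 kcal/mol. That count is mostly of cycloadditions, though, and a whole class of any kind can lie outside its margin.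

In this one class 160 steps are counted: median correction +3.9 kcal/mol, four fifths of them between +3.1 kcal/mol and +4.7 kcal/mol; this step lies inside that range.

The class's rule gives a further step's reaction energy with zero-point energy as its electronic reaction energy plus 3.9 kcal/mol, and its margin is 0.8 kcal/mol, and at least four in five of the counted corrections lie that near the median; neither margin says how accurate a reaction energy is at this level: each measures the spread of the correction.

Here the rule by the count of molecules yields -33.9 kcal/mol and the calculation -34.2 kcal/mol: a gap of 0.3 kcal/mol, inside that rule's margin of 1.1 kcal/mol.

The class's rule, worked likewise: -38.4 kcal/mol plus 3.9 kcal/mol gives -34.5 kcal/mol, and that lies 0.3 kcal/mol from the computed -34.2 kcal/mol, inside the class's margin of 0.8 kcal/mol; the two estimates are equally close.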